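`CO[C:3](=[O:9])[N-:7][N+:1]#[C:4]c1ccccc1`

Does C4-O9 have to be made, and does any bond have to be broken, in `CO[C:3](=[O:9])[N-:7][N+:1]#[C:4]c1ccccc1>>CO[c:3]1[o:9][c:4](-c2ccccc2)[n:1][n:7]1`?

As drawn, from left to right, this step is a ring closure of an N-acyl nitrile imine to a 1,3,4-oxadiazole. The ring closes through the carbonyl oxygen of the alkoxycarbonyl group on nitrogen, not through that group's alkoxy oxygen.

Let us take it bond by bond. C4-O9 is the one new bond on the product side, and the drawing shows no bond gone from the reactant. The drawing does redraw some of the bonds that stay. C3-O9, the double bond of the carbonyl group on the left, drops to a single bond. N7-C3, drawn single on the left, rises to a double bond. C4-N1 is drawn triple on the left and double on the right.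

Now the molecules themselves. The reactant is an open chain, a nitrile imine. N7 carries a formal negative charge, and its neighbour N1 carries a formal positive charge. The product is neutral as drawn. It holds a five-membered ring made of three carbon-free positions and two carbons: two neighbouring nitrogen atoms, one oxygen atom, and the two carbons that bear the substituents. At the reacting atoms, C3 bears the methoxy group and C4 bears the phenyl group.

A reaction energy is the difference between the reactant and the product, each at its lowest located minimum; only the level of the energy changes: the geometries are those of B3LYP-D3(BJ)/def2-SVP; electronic energies in the gas phase are used throughout. This step's reaction energy is -27.3 kcal/mol at M06-2X/def2-TZVP and -30.6 kcal/mol at ωB97M-V/def2-TZVP: a shift of -3.3 kcal/mol. Over 134 counted steps of this class, the median shift is -3.3 kcal/mol and eight of ten fall between -3.6 kcal/mol and -3.1 kcal/mol; this step, one of those counted, lies inside that span. For a further step in this class, take 3.3 kcal/mol off the value at M06-2X/def2-TZVP, and the result estimates its reaction energy at ωB97M-V/def2-TZVP, allowing 0.3 kcal/mol, that span's farthest reach from its median; that margin is on the change of level alone. On this step -27.3 kcal/mol less 3.3 kcal/mol gives -30.6 kcal/mol, which is the value computed at ωB97M-V/def2-TZVP to the tenth.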